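When someone quotes "the barrier" for this step, which number do they actually mean?

Let us begin with the drawn structures. In `C[CH:4]=[N+:9]=[N-:3]`, C4 carries a methyl group and one hydrogen and is bonded to N9, which bears the formal positive charge, while N3 at the end of the chain bears the formal negative charge. In `FC(F)(F)[N:2]=[CH2:7]`, N2 carries the trifluoromethyl group and is double-bonded to C7, a methylene end. The product as drawn is `C[C@H:4]1[N:9]=[N:3][N:2](C(F)(F)F)[CH2:7]1`.

The step drawn here, read from left to right, is a 1,3-dipolar cycloaddition of a diazo compound to an imine.

C4-C7 forms and N3-N2 forms, which closes a five-membered ring. C4-N9 drops to a single bond, and C7-N2 drops to a single bond. How high is the saddle point between these two ends? How far does that height move with the kind of energy counted, and how far with the method?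

A figure needs a convention. Here is ours: the level is ωB97M-V/def2-TZVP//B3LYP-D3(BJ)/def2-SVP in the gas phase and the energies are given in electronic energy, unless something else is named; a barrier is counted from the separated molecules. On that convention the step has a barrier of 4.9 kcal/mol in electronic energy above the separated molecules at ωB97M-V/def2-TZVP//B3LYP-D3(BJ)/def2-SVP in the gas phase.

Now go through the kinds of energy one at a time. Zero-point energy is the vibrational energy that a molecule keeps even at absolute zero. Counting it, the step shows a barrier of 6.7 kcal/mol in electronic energy with zero-point energy above the separated molecules at ωB97M-V/def2-TZVP//B3LYP-D3(BJ)/def2-SVP in the gas phase. Enthalpy is the next kind, and there the calculation arrives at a barrier of 5.8 kcal/mol in enthalpy above the separated molecules at ωB97M-V/def2-TZVP//B3LYP-D3(BJ)/def2-SVP in the gas phase. Free energy comes after that, with a barrier of 19.6 kcal/mol in free energy (harmonic, 1 atm) above the separated molecules at ωB97M-V/def2-TZVP//B3LYP-D3(BJ)/def2-SVP in the gas phase. The treatment of low modes is the next setting to vary, and it gives a barrier of 19.9 kcal/mol in free energy (low modes after Grimme, 1 atm) above the separated molecules at ωB97M-V/def2-TZVP//B3LYP-D3(BJ)/def2-SVP in the gas phase. Then comes the standard state. The harmonic treatment gives a barrier of 17.7 kcal/mol in free energy (harmonic, 1 M) above the separated molecules at ωB97M-V/def2-TZVP//B3LYP-D3(BJ)/def2-SVP in the gas phase, and the low-mode treatment gives a barrier of 18.0 kcal/mol in free energy (low modes after Grimme, 1 M) above the separated molecules at ωB97M-V/def2-TZVP//B3LYP-D3(BJ)/def2-SVP in the gas phase.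

Now let the method of the energy itself vary: with the saddle point and the minima on both sides kept as optimised at B3LYP-D3(BJ)/def2-SVP, the barrier in electronic energy above the separated molecules in the gas phase comes to 2.9 kcal/mol at B3LYP-D3(BJ)/def2-SVP, 7.6 kcal/mol at B3LYP/6-31G(d), 3.3 kcal/mol at PBE0-D3(BJ)/def2-TZVP, 7.0 kcal/mol at ωB97X-D/def2-TZVP and 4.9 kcal/mol at ωB97M-V/def2-TZVP. Each of these can also be read as a shift. Going from B3LYP-D3(BJ)/def2-SVP to B3LYP/6-31G(d)//B3LYP-D3(BJ)/def2-SVP, in electronic energy in the gas phase, raises the barrier, counted from the separated molecules, by 4.7 kcal/mol. Going from B3LYP-D3(BJ)/def2-SVP to PBE0-D3(BJ)/def2-TZVP//B3LYP-D3(BJ)/def2-SVP, in electronic energy in the gas phase, moves the barrier, counted from the separated molecules, by 0.4 kcal/mol, which counts as about the same. Going from B3LYP-D3(BJ)/def2-SVP to ωB97X-D/def2-TZVP//B3LYP-D3(BJ)/def2-SVP, in electronic energy in the gas phase, raises the barrier, counted from the separated molecules, by 4.2 kcal/mol.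

Where does the step lead? The path shows a reaction energy of -24.2 kcal/mol in electronic energy between the minima at the two ends of the path at B3LYP-D3(BJ)/def2-SVP in the gas phase. It also shows a reaction energy of -29.0 kcal/mol in electronic energy between the minima at the two ends of the path at ωB97M-V/def2-TZVP//B3LYP-D3(BJ)/def2-SVP in the gas phase.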